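In the reaction `C/[N+:5]([CH2-:6])=[CH:7]/[C:2](C)=O.C[CH:9]=[CH2:1]>>C[N:5]1[CH2:6][CH2:1][C@H:9](C)[C@H:7]1[C:2](C)=O`, an acetyl group sits on C7, bound through its carbonyl carbon C2, and a methyl group sits on N5, the atom between the reacting carbons C6 and C7. On the alkene, a methyl group sits on C9, while C1 is a methylene end. As drawn, from left to right, this step is a 1,3-dipolar cycloaddition of an azomethine ylide to an alkene. The left side holds two molecules. One is the ylide, in which N5 carries a formal positive charge and a double bond to C7, and the methylene carbon C6 carries a formal negative charge. The other is propene. The right side holds one neutral molecule, a ring of five atoms with N5 as its only heteroatom. Two bonds are new on that side: C7-C9 forms between the acetyl-bearing carbon and the methyl-bearing carbon, and C6-C1 forms between the two methylene carbons. C9-C1 drops to a single bond. The double bond at N5 is also single in the ring, and both formal charges are gone. No bond breaks as drawn. C7 and C9 are stereocentres on the product side, and the drawing fixes the configuration of each. A reaction energy here is the product side's energy less the reactant side's, taken between the separate, relaxed molecules of the two sides; everything here is at B3LYP-D3(BJ)/def2-SVP in the gas phase, the geometries and harmonic frequencies too; throughout this class two molecules become one. For this step the calculation gives a reaction energy of -51.2 kcal/mol in electronic energy and of -46.3 kcal/mol with zero-point energy: its correction is +4.9 kcal/mol. The correction is a change in zero-point energy, the energy that every vibration keeps even at absolute zero: two molecules end as one, so free motion has turned into further vibrations, and the product side holds more zero-point energy. For the 22,029 computed steps of whatever class in which two molecules become one, the largest with 28 non-hydrogen atoms, the corrections have their median at +4.5 kcal/mol; +3.4 kcal/mol to +5.6 kcal/mol holds four in five; a step of an unknown class can go by this: add 4.5 kcal/mol to its electronic reaction energy, give or take 1.1 kcal/mol. That margin comes from the classes counted, most of them cycloadditions, and holds less often outside them. Set apart as this class, 449 counted steps show a median correction of +5.2 kcal/mol, with +4.6 kcal/mol to +6.3 kcal/mol for four in five; this step's own correction lies inside that range. The class's rule gives a further step's reaction energy with zero-point energy as its electronic reaction energy plus 5.2 kcal/mol, give or take 1.1 kcal/mol, that range's farthest reach from its median; it is the correction's spread that the margin measures: how accurate the reaction energy is at this level is another matter. On this step, by the count of molecules alone, -51.2 kcal/mol plus 4.5 kcal/mol gives -46.7 kcal/mol, 0.4 kcal/mol from the computed -46.3 kcal/mol: inside the count's margin of 1.1 kcal/mol. With the class's median instead, -51.2 kcal/mol plus 5.2 kcal/mol makes -46.0 kcal/mol, 0.3 kcal/mol away from the computed -46.3 kcal/mol, inside the class's margin of 1.1 kcal/mol; the nearer estimate is the class's.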